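The forecaster could see the two drawn structures, the bonds marked as changing, and the level and medium of the calculation; no energy, length or bond order was available to it. The reactant `FC(F)(F)c1cccc([C:2]2=[CH:9][CH:8]=[CH:3]C[CH2:7]2)c1` is a six-membered carbon ring that contains a conjugated diene and carries an aryl group on C2, with a trifluoromethyl group on that aryl ring. The product is `FC(F)(F)c1cccc([C:2]2=[CH:7]C[CH2:3][CH:8]=[CH:9]2)c1`. Reading the two side by side gives the bookkeeping. H7 stands on the saturated carbon C7 in the reactant and on C3 in the product. H7-C7 breaks and H7-C3 forms. C7-C2 rises to a double bond, C2-C9 drops to a single bond, C9-C8 rises to a double bond, and C8-C3 drops to a single bond. The chain from C3 through C8, C9 and C2 to C7 links the two ends between which the hydrogen moves, and the aryl group stays on C2 throughout.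

From this the forecaster reasoned that the hydrogen would migrate across the diene in one pericyclic event, with no intermediate and no build-up of charge. It reasoned that the two termini of a six-membered ring lie apart and that the ring would have to deform to bring them within reach, so a demanding climb was expected. The aryl group on C2 was thought to spread the transient pi density and should take something off that climb, but the forecaster judged this effect small since the hydrogen would become neither a hydride nor a proton. The forecaster assumed that the two diene isomers would lie close in energy, so the hydrogen should sit roughly midway at the transition state. It expected the forming bond to C3 to be slightly longer than the breaking bond to C7, because the forecaster thought the product marginally less stabilised; this reasoning was mistaken, since by Hammond's postulate a less stable product points to a later transition state and a shorter forming bond.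

The geometry of the saddle point comes before any energy. On the side of the forming bond, the optimised structure has an H7-C3 distance of 1.51 Å at the transition state; the forecast of 1.48 Å for H7-C3 was 0.03 Å too short, which counts as a hit. The breaking bond starts from an H7-C7 distance of 1.11 Å at the reactant end of the path and is found with an H7-C7 distance of 1.52 Å at the transition state. For this second length, the forecast of 1.43 Å for H7-C7 was 0.09 Å too short, which counts as a hit.

The height of the climb needs a convention: unless something else is named, an energy here is an electronic energy at ωB97M-V/def2-TZVP on geometries from B3LYP-D3(BJ)/def2-SVP in the gas phase, and a barrier is counted from the reactant at its lowest located minimum. The calculation finds a 44.7 kcal/mol barrier in electronic energy above the reactant at its lowest located minimum at ωB97M-V/def2-TZVP//B3LYP-D3(BJ)/def2-SVP in the gas phase. The blind forecast of 37.0 kcal/mol for the barrier in electronic energy above the reactant at its lowest located minimum at ωB97M-V/def2-TZVP//B3LYP-D3(BJ)/def2-SVP in the gas phase was 7.7 kcal/mol too low. The two sides of the step are separated by a reaction energy of 0.7 kcal/mol in electronic energy between the separate, relaxed molecules of the two sides at ωB97M-V/def2-TZVP//B3LYP-D3(BJ)/def2-SVP in the gas phase.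

The remaining question is how far the electronic reorganisation has come at the top, and for it the charges are IAO charges and the bond orders are of Wiberg's kind, in the IAO basis, at B3LYP-D3(BJ)/def2-SVP. In these terms H7-C3 has made 47% of its change in bond order at the transition state, and H7-C7 has made 53% of its change in bond order. The two forming and breaking bonds have made 50% of their change in bond order on average. Among the ring bonds the saddle point shows C7-C2 with a bond order of 1.35 and C2-C9 with a bond order of 1.38. Over the whole course, the path has a single stage, and along the path H7-C7 and H7-C3 change together. As to where the saddle point lies on that course, the blind forecast that the transition state would be central holds: this is a central transition state.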